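The 4-acetylphenyl member: `CC(=O)c1ccc([C:7]#[N+:8][N-:3][C:5](C)=[CH2:9])cc1>>CC(=O)c1ccc([C:7]2=[N:8][N:3]=[C:5](C)[CH2:9]2)cc1`. The 2-methoxyphenyl member: `COc1ccccc1[C:7]#[N+:8][N-:3][C:5](C)=[CH2:9]>>COc1ccccc1[C:7]1=[N:8][N:3]=[C:5](C)[CH2:9]1`.

Each of the two reactions drawn here, read from left to right, is a 1,5-electrocyclisation of an N-vinyl nitrile imine.

The single change between the two structures is the aryl group on C7: the 4-acetylphenyl member carries a phenyl ring with an acetyl group para to C7, and the 2-methoxyphenyl member carries a phenyl ring with a methoxy group ortho to C7. Everything else is drawn alike in both. Each reactant is an open chain built on a nitrile imine unit. C7 is triply bonded to N8, which bears a formal positive charge and is bonded to N3, and N3 bears a formal negative charge. N3 is bonded in turn to C5, which bears a methyl group and is doubly bonded to the methylene carbon C9. In both reactions C7-C9 forms, joining the two ends of the chain, and no bond breaks. The remaining changes are changes of drawn bond order: C7-N8 is triple in the reactant and double in the product, N3-C5 is single in the reactant and double in the product, and C5-C9 is double in the reactant and single in the product. C7, the atom that carries the changed group, is one end of the new bond; the acetyl and methoxy groups stand further off, on the phenyl ring. Each product is a neutral five-membered ring of C7, N8, N3, C5 and C9, with the methyl group on C5 and C9 as a ring methylene.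

At 1.0 kcal/mol or less a gap counts as too close to call; both levels use one set of geometries, optimised at B3LYP-D3(BJ)/def2-SVP; every barrier below is an electronic energy in the gas phase; both members' barriers are counted from the reactant at its lowest located minimum. At M06-2X/def2-TZVP the calculation gives 18.9 kcal/mol for the 4-acetylphenyl member and 20.9 kcal/mol for the 2-methoxyphenyl member; the gap is 2.0 kcal/mol, and the lower barrier is the 4-acetylphenyl member's. At ωB97M-V/def2-TZVP one finds a barrier of 14.0 kcal/mol for the 4-acetylphenyl member and of 15.7 kcal/mol for the 2-methoxyphenyl member; between the two lies a gap of 1.7 kcal/mol, the 4-acetylphenyl member being the lower. With the change of level the 4-acetylphenyl member's barrier moves by -4.9 kcal/mol and the 2-methoxyphenyl member's by -5.2 kcal/mol; taken as the 2-methoxyphenyl member's barrier less the 4-acetylphenyl member's, the gap is +2.0 kcal/mol at M06-2X/def2-TZVP and +1.7 kcal/mol at ωB97M-V/def2-TZVP, a move of 0.3 kcal/mol. With 86 pairs of 59 reactions of this class counted, the median size of a barrier's move is 4.9 kcal/mol, that of a gap's move 0.1 kcal/mol; 0.3 kcal/mol or less is the move of eight gaps in ten; where the gap is called at M06-2X/def2-TZVP, in 25 pairs, the order holds at ωB97M-V/def2-TZVP in 18, turns in none and is too close to call in 7; this pair is one of those counted. Where a further pair of the class comes in, the gap at ωB97M-V/def2-TZVP is usually found within 0.3 kcal/mol of the gap at M06-2X/def2-TZVP; against a gap's 0.1 kcal/mol, a barrier's own median move is 4.9 kcal/mol: twice as much or more; these numbers are on the change of level alone, not on how true either level is. With 0.3 kcal/mol, the move of this pair's gap lies within the allowance of 0.3 kcal/mol; the order of the two holds, with the 4-acetylphenyl member the lower at M06-2X/def2-TZVP as at ωB97M-V/def2-TZVP.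

How often such an estimate holds was counted on some computed cases of the class; for further cases it may hold less often.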